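`FC(F)(F)[C:3]1=[CH:9][C@@H:5](c2ccc(Br)cc2)[O:8]1>>FC(F)(F)[C:3](/[CH:9]=[CH:5]/c1ccc(Br)cc1)=[O:8]`

`FC(F)(F)[C:3]1=[CH:9][C@@H:5](C2CC2)[O:8]1>>FC(F)(F)[C:3](/[CH:9]=[CH:5]/C1CC1)=[O:8]`

Read from left to right, both reactions drawn here are of one class: each is a four-electron ring opening of a 2H-oxete.

Both reactions start from the same four-membered ring, built from C3, C9, C5 and O8, and both carry a trifluoromethyl group on C3. A double bond joins C3 and C9 within the ring, O8 bridges C3 and C5, and C5 is the saturated ring carbon, bearing one hydrogen and one further substituent. C5 is a stereocentre in each reactant as drawn. In the 4-bromophenyl member and the cyclopropyl member alike, one bond breaks: O8-C5, and the ring opens there. O8-C3 then rises to a double bond, C9-C5 rises to a double bond, and C3-C9 drops to a single bond. No atom enters or leaves, so each product is an isomer of its reactant. The one group that is changed stands directly on C5, an atom of the breaking bond. In the 4-bromophenyl member, this group is a benzene ring attached through one ring carbon, with bromine on the ring carbon opposite that attachment. In the cyclopropyl member, it is a three-membered carbon ring attached through one of its carbons. Each product is an open-chain trifluoromethyl ketone, with O8 as the carbonyl oxygen on C3. The C9-C5 double bond of each product is drawn trans, and C5 is a stereocentre no longer.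

No structure is optimised anew for either level: the geometries are those of B3LYP-D3(BJ)/def2-SVP; both members' barriers are counted from the reactant at its lowest located minimum; all barriers here are electronic energies in the gas phase; a gap is called only where it is larger than 1.0 kcal/mol. The 4-bromophenyl member's barrier stands at 15.0 kcal/mol and the cyclopropyl member's at 17.5 kcal/mol at B3LYP-D3(BJ)/def2-SVP; between the two lies a gap of 2.5 kcal/mol, the 4-bromophenyl member being the lower. The barriers at ωB97M-V/def2-TZVP are 19.4 kcal/mol for the 4-bromophenyl member and 20.4 kcal/mol for the cyclopropyl member; with 1.0 kcal/mol between the two, the barriers are too close to call. Set against B3LYP-D3(BJ)/def2-SVP, ωB97M-V/def2-TZVP moves the 4-bromophenyl member's barrier by +4.4 kcal/mol and the cyclopropyl member's by +2.9 kcal/mol; the cyclopropyl member's barrier less the 4-bromophenyl member's makes a gap of +2.5 kcal/mol before the change and of +1.0 kcal/mol after, a move of 1.5 kcal/mol. Taking the counted pairs of the class together, 368 pairs of 264 reactions, a gap moves by 0.3 kcal/mol in the median where a barrier moves by 3.5 kcal/mol (sizes alone), and by 1.5 kcal/mol or less in eight pairs of ten; of the 296 pairs whose gap is called at B3LYP-D3(BJ)/def2-SVP, the order at ωB97M-V/def2-TZVP is the same in 279, the reverse in none and too close to call in 17; this pair is one of those counted. With a further pair of the class in view, what the gap is at B3LYP-D3(BJ)/def2-SVP serves as the estimate at ωB97M-V/def2-TZVP, and eight of ten stay within 1.5 kcal/mol of that; the barriers themselves move at least twice as far: 3.5 kcal/mol in the median against 0.3 kcal/mol; what is counted is what the change of level does to a pair's gap, not the error of either level. This pair's gap moves by 1.5 kcal/mol, within the allowance of 1.5 kcal/mol; the pair's order, called at B3LYP-D3(BJ)/def2-SVP, comes too close to call at ωB97M-V/def2-TZVP.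

How often such an estimate holds was counted on some computed cases of the class; for further cases it may hold less often.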